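How high is the barrier of this one step? Here it is, as drawn: `C12=NN=CC1=C(N)N(c1ccc(cc1)Cl)[CH2:7]N2C(C)(C)C.c1cccc2C(=O)N([O:8])C(c21)=O>>CC(C)(C)N1[CH:7]N(c2ccc(Cl)cc2)C(=C2C1=NN=C2)N.O=C1c2c(cccc2)C(=O)N1[OH:8]`. As drawn, the step is a hydrogen atom transfer to the phthalimide N-oxyl radical. Read the structures with me. In the substrate, C7 stands between two ring nitrogens: one bears the tert-butyl group, the other the chlorophenyl group. C7 also carries two hydrogens, and H7 is one of them. In the phthalimide oxyl, O8 sits on the imide nitrogen, and that nitrogen is flanked by two carbonyl groups.

What has to change? C7-H7 breaks and H7-O8 forms. Compare the two sides of the drawing and you see that C7 keeps its second hydrogen and both nitrogens, and O8 keeps its nitrogen. C7 is left as a carbon radical.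

Where does H7 stand between C7 and O8 in the transition state? Your reference for the breaking bond is C7-H7 measuring 1.10 Å at the path's start. For the new bond, your reference is H7-O8 measuring 0.99 Å at the product end of the path. Now look at H7 between its two partners, with H7-O8 of length 1.39 Å and C7-H7 at 1.23 Å in the transition structure.

What does that arrangement cost? For the height, barriers are counted from the two partners' complex, in gas-phase free energy (298 K and 1 atm, low modes after Grimme). Behind both energies and geometries stands OrbMol v2 (a neural network potential). The potential imitates ωB97M-V/def2-TZVPD. A small network trained on related steps at the potential's target DFT level corrected each electronic energy. The computation finds a barrier that comes to 11.4 kcal/mol. And what is the balance of the whole step? It comes out with a reaction energy of 1.8 kcal/mol, from one end of the path to the other, where the products lie together as one complex. The start is one located arrangement of the partners, in one conformer, which need not be the lowest. The saddle point lies below the separated partners. Thermal terms come from the uncorrected potential.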